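What sits at the reacting atoms of the enol `C/[CH:6]=[C:5](\[OH:2])[CH2:8]C#N`? C5 carries the hydroxyl oxygen O2 and the methylene carbon C8, and C8 bears the cyano group. Next to C5, joined to it by the double bond, you find C6 with a methyl group and one hydrogen. The step is written `C/[CH:6]=[C:5](\[OH:2])[CH2:8]C#N>>[H]/[O+:2]=[C-:5]\[CH:6](C)[CH2:8]C#N`. The steps of one class all share one pattern of changing bonds between the same elements; in this step a carbon-carbon bond forms, a carbon-carbon bond breaks, a carbon-oxygen single bond becomes a double bond and a carbon-carbon double bond becomes a single bond; the members are steps that start from one molecule, taken from a public data set and computed anew. For the class it counts which bonds change and which of them share an atom, nothing else in the molecule; no member has more than 10 non-hydrogen atoms. Now follow C8 with me. Which bond does it lose? C8-C5 breaks. Which bond does it gain? C8-C6 forms, in the same step. You can read this off the drawing as a shift of the methylene group, with its cyano group, from C5 to the neighbouring C6. What becomes of the bond between those two carbons? C5-C6 drops to a single bond. And the bond to oxygen? C5-O2 rises to a double bond. What is new in the product `[H]/[O+:2]=[C-:5]\[CH:6](C)[CH2:8]C#N`? C6 now bears C8 beside its methyl group and its hydrogen, which gives it four single bonds. C5 now has two neighbours, O2 and C6, and carries a formal negative charge, while O2 carries a formal positive charge. Both barriers are electronic energies in the gas phase, counted from the minimum at the reactant end of the path, on geometries from B3LYP-D3(BJ)/def2-SVP. Between B3LYP-D3(BJ)/def2-SVP and ωB97M-V/def2-TZVP this step's barrier moves by -1.9 kcal/mol: from 83.8 kcal/mol to 81.9 kcal/mol. The class's own record, 73 steps computed alike: a median move of -2.7 kcal/mol, eight of ten from -4.4 kcal/mol to -0.3 kcal/mol: this step lies inside that span. The rule to carry over to a next step of this class computed alike: barrier at B3LYP-D3(BJ)/def2-SVP plus the class's median gives the barrier at ωB97M-V/def2-TZVP, within 2.4 kcal/mol for eight of ten or more of the steps counted. If nothing is added, this step's barrier at B3LYP-D3(BJ)/def2-SVP is 1.9 kcal/mol off the one at ωB97M-V/def2-TZVP; with the median added the sum reads 81.1 kcal/mol and misses by 0.8 kcal/mol: within the allowance. This step is one of the 73 steps counted.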